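Bonds to track in `C[O:3][C:6][CH2:8]F>>C[O:3]/[CH:6]=[CH:8]\F`: H8-C6 forms and H8-C8 breaks. The step drawn here, read from left to right, is a 1,2-shift of hydrogen in a singlet carbene. Reading the drawing, C6 is the carbene carbon, bonded to O3 of the methoxy group and to C8. C8 carries the fluorine, H8 and one further hydrogen. In the product, C8-C6 is drawn as a double bond, with the methoxy group on C6 and the fluorine on C8.

Open questions. How long are the two bonds to H8 at the saddle point? Where between the two ends of the path does it lie? What happens to O3-C6, drawn single on both sides? Does H8 move with any change in charge? How high is the climb, and where does the step end?

Start with the end points: the reactant has H8-C8 at 1.11 Å at the reactant end of the path, and the product has H8-C6 at 1.09 Å at the product end of the path. The optimised saddle point has H8-C6 at 1.36 Å and H8-C8 at 1.32 Å at the transition state, along with a single imaginary frequency of 1317i cm-1. The charges are IAO charges and the bond orders are of Wiberg's kind, in the IAO basis, at B3LYP-D3(BJ)/def2-SVP. How far has each bond to H8 come there? H8-C6 has made 42% of its change in bond order at the transition state, and H8-C8 has made 47% of its change in bond order. On average the two forming and breaking bonds stand at 45% of their change in bond order, and the saddle point is central. Is there a stop anywhere along the way? Along the path the bonds change in one stage.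

Now the two bonds from C6 to its heavy neighbours. The saddle point carries a bond order of 1.47 for C8-C6 at the transition state and a bond order of 1.24 for O3-C6.

Next, the charge on the atoms involved. H8 carries 0.17 e on H8 at the reactant end of the path, then 0.22 e on H8 at the transition state. For C8 the values are -0.02 e on C8 at the reactant end of the path, then 0.05 e on C8 at the transition state. For C6 they are -0.01 e on C6 at the reactant end of the path, then -0.09 e on C6 at the transition state.

Now the height of the climb. Energies are given in enthalpy at ωB97M-V/def2-TZVP//B3LYP-D3(BJ)/def2-SVP in the gas phase, unless something else is named, and a barrier is counted from the minimum at the reactant end of the path. The calculation gives a barrier in enthalpy above the minimum at the reactant end of the path at ωB97M-V/def2-TZVP//B3LYP-D3(BJ)/def2-SVP in the gas phase that comes to 17.0 kcal/mol. And the end of the step? The path closes with a reaction energy in enthalpy between the minima at the two ends of the path at ωB97M-V/def2-TZVP//B3LYP-D3(BJ)/def2-SVP in the gas phase that comes to -41.6 kcal/mol.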